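Let us start with `C[NH:4][C:2](=[O:1])[CH:5](O)[CH:3]=O` and simply read it as drawn. What sits around the reacting atoms? C5 is the middle carbon: it carries a hydroxyl group, and it is bonded on one side to the amide carbon C2 and on the other to the aldehyde carbon C3. C2 bears the oxygen O1 and the nitrogen N4, and N4 carries a methyl group and a hydrogen. C3 bears its own oxygen and a hydrogen.

Now look at the products, `O[CH:5]=[C:2]=[O:1]` and `C[NH:4][CH:3]=O`. What has to happen to get there? N4-C3 forms, C5-C3 breaks, and N4-C2 breaks. The nitrogen, with its methyl group, leaves the amide carbon and ends up on the former aldehyde carbon, which in turn lets go of C5. What remains of the chain is C5, C2 and O1, and C5-C2 rises to a double bond. You can write the whole step as `C[NH:4][C:2](=[O:1])[CH:5](O)[CH:3]=O>>O[CH:5]=[C:2]=[O:1].C[NH:4][CH:3]=O`.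

Which atoms close a ring at the saddle point? N4, C2, C5 and C3, four of the five labelled atoms; O1 hangs outside that ring on C2.

The saddle point and the minima on both sides of it were optimised at B3LYP-D3(BJ)/def2-SVP, and each other level is a single point on those geometries. So here are your questions. How high is the barrier at the geometry's own level? What does each of the other levels give for it, and for the reaction energy?

A word on the convention before any energy appears: barriers are counted from the minimum at the reactant end of the path; unless something else is named they are given in electronic energy, in the gas phase, at B3LYP-D3(BJ)/def2-SVP.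

For the barrier, the barrier in electronic energy above the minimum at the reactant end of the path in the gas phase, always with the saddle point and the minima on both sides as optimised at B3LYP-D3(BJ)/def2-SVP, comes to 50.9 kcal/mol at B3LYP-D3(BJ)/def2-SVP, 52.4 kcal/mol at B3LYP/def2-SVP and 53.5 kcal/mol at M06-2X/def2-TZVP.

Now the energy of the step from end to end. At the geometry's own level the calculation finds a reaction energy of 23.1 kcal/mol in electronic energy between the minima at the two ends of the path at B3LYP-D3(BJ)/def2-SVP in the gas phase. Next in line stands a reaction energy of 21.4 kcal/mol in electronic energy between the minima at the two ends of the path at B3LYP/def2-SVP//B3LYP-D3(BJ)/def2-SVP in the gas phase. The third level yields a reaction energy of 25.7 kcal/mol in electronic energy between the minima at the two ends of the path at M06-2X/def2-TZVP//B3LYP-D3(BJ)/def2-SVP in the gas phase.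

That leaves the shifts of the barrier, in the same order of levels. For the second level, set against B3LYP-D3(BJ)/def2-SVP, B3LYP/def2-SVP//B3LYP-D3(BJ)/def2-SVP raises the barrier, counted from the minimum at the reactant end of the path, by 1.4 kcal/mol, both in electronic energy in the gas phase. For the third, set against B3LYP-D3(BJ)/def2-SVP, M06-2X/def2-TZVP//B3LYP-D3(BJ)/def2-SVP raises the barrier, counted from the minimum at the reactant end of the path, by 2.5 kcal/mol, both in electronic energy in the gas phase.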